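Which bonds have to be made and broken in `COc1ccccc1[CH2:7][CH2:4][S@@:9](C)=[O:3]>>COc1ccccc1[CH:7]=[CH2:4].C[S:9][OH:3]`, and what can be said of its barrier?

As drawn, from left to right, this step is a sulfoxide syn elimination.

One bond forms, H7-O3, and two break, H7-C7 and C4-S9. H7 passes from C7 to O3, the oxygen on S9, and C7-C4 rises to a double bond. Now take the reactant atom by atom. It is a sulfoxide in which S9 carries O3, a methyl group and C4, and S9 is a stereocentre as drawn. C4 is a methylene carbon between S9 and C7. C7 is a methylene carbon too, and it stands directly on a benzene ring. That ring carries a methoxy group on the carbon next to the one bearing C7. Two separate molecules come out of the step. One is the alkene, with C7 on the ring and C4 as its methylene end. The other is methanesulfenic acid, in which S9 bears a methyl group and a single bond to O3, and O3 bears the former H7.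

One level serves throughout, B3LYP-D3(BJ)/def2-SVP, and the energies are electronic; every barrier is taken from the reactant at its lowest located minimum; a solvent model enters by single points alone, on the geometries optimised in the gas phase. This step's barrier stands at 25.2 kcal/mol in the gas phase and at 26.9 kcal/mol in a conductor-like polarizable continuum model of acetonitrile, and the shift is +1.7 kcal/mol. With 106 steps of this class counted, the same change of medium shifts the barrier by +2.0 kcal/mol in the median, and by +0.8 kcal/mol to +3.0 kcal/mol in eight of ten; this step, itself counted, lies within that span. As for a further step of this class, its barrier in the gas phase plus 2.0 kcal/mol stands for the one in the conductor-like model of acetonitrile; the margin on that is 1.2 kcal/mol (so far does the span reach from its median); what the margin covers is the shift's spread among the counted steps, not a model's error; the margin of this class is larger than half of its median shift (1.2 kcal/mol against 2.0 kcal/mol): in eight of ten counted steps the barrier shifts the same way, by +0.8 kcal/mol at one end and +3.0 kcal/mol at the other. Taking this step as the case, 25.2 kcal/mol plus 2.0 kcal/mol is 27.2 kcal/mol, and the calculation in the conductor-like model of acetonitrile has 26.9 kcal/mol; the gap, 0.3 kcal/mol, lies inside the margin; without the 2.0 kcal/mol of the rule the gap is 1.7 kcal/mol. With the geometries unchanged, a better level, ωB97M-V/def2-TZVP, gives this step a gas-phase barrier of 36.6 kcal/mol.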